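Start with the groups on the reacting atoms, as drawn. In tert-butylketene, `CC(C)(C)C=[C:4]=[O:6]`, C4 is the central carbon of the ketene unit: it has a double bond to O6 and a second double bond to a carbon without a label. That neighbouring carbon holds one hydrogen and the tert-butyl group, so the tert-butyl group stands one atom away from C4. In chloroketene, `O=[C:7]=[CH:1]Cl`, C7 is the central carbon, with a double bond to an unlabelled oxygen and a double bond to C1. The chlorine stands directly on C1, which also holds one hydrogen. So one substituent sits on a reacting atom and the other sits next to one.

The whole step as drawn is `CC(C)(C)C=[C:4]=[O:6].O=[C:7]=[CH:1]Cl>>CC(C)(C)/C=[C:4]1\[O:6][C:7](=O)[C@H:1]1Cl`. C1-C4 forms, joining the carbon that bears the chlorine to the central carbon of the tert-butyl partner. C7-O6 forms, joining the central carbon of the chlorine partner to the oxygen of the tert-butyl partner. C1-C7 drops to a single bond, and C4-O6 drops to a single bond.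

The product, `CC(C)(C)/C=[C:4]1\[O:6][C:7](=O)[C@H:1]1Cl`, holds a four-membered ring. Going round it, the atoms are C4, O6, C7 and C1, then back to C4. The tert-butyl group ends up outside the ring, on the carbon that keeps its double bond to C4, so C4 is now an alkene carbon inside the ring. C7 keeps its double bond to the unlabelled oxygen and is now a carbonyl carbon bonded to O6. The chlorine stays on C1, beside the hydrogen, and the drawing gives C1 as a stereocentre.

This reaction's class has a card, which rests on 47 reactions of our own computing; each is, as drawn, a [2+2] cycloaddition of two ketenes to a 4-alkylidene beta-lactone (the diketene type), and has a path that joins its two ends; all of them pair two ketenes with at most one group each, and have a halogen as their varied group. The level is ωB97M-V/def2-TZVP//B3LYP-D3(BJ)/def2-SVP in the gas phase, the energies are electronic, and a barrier counts from the separated molecules. Eight of ten barriers of the card lie between 9.3 kcal/mol and 18.6 kcal/mol; the median is 13.7 kcal/mol. As an estimate for a member left out, the median of the others has a mean absolute error of 2.9 kcal/mol; for 40% of the members it lies within two kcal/mol. Left out in its turn, this reaction is given 13.6 kcal/mol. Computed for this reaction itself, the barrier is 18.7 kcal/mol. This barrier lies at the upper edge of the span in which eight of ten of the card's barriers lie. The estimate came out 5.1 kcal/mol too low, a miss larger than the card's mean error of 2.9 kcal/mol. At the saddle point, C1-C4 measures 1.64 Å to 1.92 Å in eight of ten of the card's reactions, 1.78 Å by the card's estimate and 1.84 Å in the calculation; C7-O6 measures 2.35 Å to 2.60 Å in eight of ten of the card's reactions, 2.45 Å by the card's estimate and 2.39 Å in the calculation. As judged by how far its bonds have changed, the saddle point is early.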